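On seeing `C/[CH:8]=[CH:3]\[C:1](O)=[N:6]/O>>C[C@H:8]1[N:6](O)[C:1](O)=[CH:3]1`, the forecaster thought of an electrocyclic ring closure. The open chain runs from C8, which bears the methyl group, through C3 and C1 to N6. C1 carries a hydroxyl group, and N6 carries another. In the product C8 and N6 are joined, so a four-membered ring of C8, C3, C1 and N6 stands where the chain was. C8-N6 forms, C3-C8 drops to a single bond, C1-C3 rises to a double bond and C1-N6 drops to a single bond.

The forecaster reasoned that four electrons would move around this ring, as in the closure of an all-carbon diene to a cyclobutene. It thought the cyclic array of these electrons would gain only weak stabilisation at the transition state. The product should pay the full price of a four-membered ring with a double bond inside it, and the forecaster concluded that the step would be uphill. The transition state should therefore sit late and look more like the product than the open chain. The forecaster argued that the two hydroxyl groups should lower the barrier a little, since the nitrogen lone pair could be delivered toward C8. The methyl group on C8 was expected to raise it slightly. The forecaster concluded that the barrier should lie somewhat below that of the all-carbon closure. For C8-N6 the forecaster expected a distance at the transition state shorter than the carbon-carbon distance in that parent closure, because a carbon-nitrogen bond should be shorter by nature and because a late transition state should hold the two atoms closer. It also expected that distance to stay clearly above the final single bond.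

The level is ωB97M-V/def2-TZVP//B3LYP-D3(BJ)/def2-SVP in the gas phase and the energies are given in electronic energy, unless something else is named; a barrier is counted from the minimum at the reactant end of the path. The path runs in one stage, through a transition state with a single imaginary frequency of 647i cm-1. The calculation arrives at a barrier in electronic energy above the minimum at the reactant end of the path at ωB97M-V/def2-TZVP//B3LYP-D3(BJ)/def2-SVP in the gas phase that comes to 69.7 kcal/mol. The blind forecast of 38.0 kcal/mol for the barrier in electronic energy above the minimum at the reactant end of the path at ωB97M-V/def2-TZVP//B3LYP-D3(BJ)/def2-SVP in the gas phase lies 31.7 kcal/mol under the calculated value. The step also carries a reaction energy of 20.8 kcal/mol in electronic energy between the minima at the two ends of the path at ωB97M-V/def2-TZVP//B3LYP-D3(BJ)/def2-SVP in the gas phase.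

Turning to the forming bond, the optimised structures place C8-N6 at 1.53 Å at the product end of the path and C8-N6 at 2.22 Å at the transition state. The forecast of 2.02 Å for C8-N6 is 0.20 Å shorter than the calculated value.

By bond order is meant the Wiberg bond order in the IAO basis, by charge the IAO charge, at B3LYP-D3(BJ)/def2-SVP. How far have the four changing bonds moved at this point? Around C3 the transition state shows a bond order of 1.30 for C3-C8 at the transition state and a bond order of 1.52 for C1-C3. At N6 the same structure shows a bond order of 0.51 for C8-N6 and a bond order of 1.23 for C1-N6. C8-N6 has made 53% of its change in bond order. As for the position of the transition state along the path, the blind forecast that the transition state would be late does not hold: the transition state is central.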